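How high is the barrier for this ring? I turn to the drawing first.

`O=C(O)c1ccc(-c2ccc(/C=C3\S[C:6]([N:1]4[CH2:2][CH2:8][O:4][CH2:5][CH2:3]4)=[N:7]C3=O)o2)cc1O`

OrbMol v2, a neural network potential, gave the structures and energies.

I read the labels one by one. N1 starts a six-membered ring. The path runs N1, C2, C8, O4, C5, C3, and C3 bonds back to N1. O4 is the ring oxygen, opposite N1. The chain C2-C8-O4-C5-C3-N1 is the part that moves. N1 also bonds to C6. C6 belongs to a five-membered ring holding a sulfur, N7 and a carbonyl group. C6 bonds to N7 by a double bond. From that ring, a carbon-carbon double bond leads out to a furan. The furan carries a benzene ring with a carboxylic acid and a hydroxy group beside it. All of that sits on the far side of C6, attached to the moving ring through N1 alone.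

The motion is a morpholine ring leaving its chair.

Some things the drawing leaves open. What shapes does the ring take at the two ends? How deep is the pucker at each point? Does N1 keep its bonds in one plane, or does it fold? What happens about C6-N1 at the top of the path? How far above the start does the final form sit? What does the way back cost?

I take the shapes first. The two minima are a chair and a boat-like form. The total pucker of the ring is 0.55 Å in the chair, 0.60 Å at the transition state and 0.71 Å in the boat-like form. In the chair the sum of the three bond angles at N1 is about 360°, at the transition state 360°, in the boat-like form about 360°. At the transition state the twist about C6-N1 (zero when flat) comes to about 0°.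

Now the energies.

The scale is gas-phase electronic energy, and a barrier counts from the start.

I find a 6.9 kcal/mol barrier.

Only one starting conformer was followed.

Counted from the start, the final form is 5.2 kcal/mol higher.

The opposite chair lies beyond this step and was left out.

I also note a return barrier of 1.7 kcal/mol.

The potential learned from ωB97M-V/def2-TZVPD.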